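`C[O:3][CH2:9][C:4](C)(N)[CH2:6]O`

C4 carries a methyl group and an amino group, and its other two bonds go to methylene carbons: C9, which bears the methoxy oxygen O3, and C6, which bears a hydroxyl group. The step as drawn: `C[O:3][CH2:9][C:4](C)(N)[CH2:6]O>>C[O:3][C:4](C)(N)[CH2:9][CH2:6]O`. What changes in this step is this: a carbon-carbon bond forms, a carbon-oxygen bond forms, a carbon-carbon bond breaks and a carbon-oxygen bond breaks; the class of this step holds steps that start from one molecule, taken from two public data sets and computed anew, that share one pattern of such changes with it. The sorting looks at the changing bonds and at which of them share an atom, at nothing beyond in the molecule; the members hold up to 10 non-hydrogen atoms. The reactant is an open chain of eight non-hydrogen atoms, with an ether at one end, a primary alcohol at the other and a primary amine on C4, which bears no hydrogen. O3 has a methyl group as its second neighbour, and C9 and C6 each carry two hydrogens. Neither structure is drawn with a ring or a formal charge. Four bonds change, and all four run between the reacting atoms O3, C9, C4 and C6. C4-C6 breaks and C9-O3 breaks. In the same step C9-C6 forms and C4-O3 forms. At the saddle point O3, C9, C6 and C4 make up a ring of four atoms, with those four bonds as its sides. In the product, C4 bears the methoxy group beside its methyl and amino groups, and C9 bears C6 with its hydroxyl group. In this class one molecule passes through the saddle point; level, geometries and harmonic frequencies: B3LYP-D3(BJ)/def2-SVP; an ideal gas, 298.15 K, 1 atm; barriers count from the minimum at the reactant end of the path. A Gibbs free energy of activation adds to the electronic barrier the changes in zero-point energy, thermal enthalpy and, times minus the temperature, entropy. This step's barrier goes from 87.5 kcal/mol in electronic energy to 81.1 kcal/mol in free energy: by -6.4 kcal/mol. 92 steps counted for the class: a median correction of -4.9 kcal/mol, four in five between -6.5 kcal/mol and -2.4 kcal/mol; this step's correction lies inside that range. For a further step of the class: its electronic barrier less 4.9 kcal/mol, margin 2.5 kcal/mol: enough in at least four of five counted steps. On this step the rule predicts 82.6 kcal/mol, the calculation finds 81.1 kcal/mol, 1.5 kcal/mol away, inside the margin.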